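Which bonds have to break in `CCC[C:8]1=[C:6](C(C)(C)C)[O:9][C:4](=[O:1])[C:2]1=[O:7]>>CCC[C:8]([C:6](C(C)(C)C)=[O:9])=[C:2]=[O:7].[C-:4]#[O+:1]`, and what stands on each side of this step?

As drawn, from left to right, this step is a loss of carbon monoxide from a furan-2,3-dione to an alpha-oxoketene.

O9-C4 and C4-C2 are the two bonds that break, and both end at the same carbon, C4. No bond forms between atoms that are unbonded in the reactant. The reactant `CCC[C:8]1=[C:6](C(C)(C)C)[O:9][C:4](=[O:1])[C:2]1=[O:7]` is one molecule, built on a five-membered ring of C2, C4, O9, C6 and C8. In that ring, C4 is a carbonyl carbon bearing O1, C2 is a carbonyl carbon bearing O7, and a double bond joins C8 to C6. A propyl group stands on C8 and a tert-butyl group stands on C6.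

The product side holds two molecules. One is carbon monoxide, `[C-:4]#[O+:1]`, made up of C4 and O1: C4-O1 is drawn there as a triple bond, with a formal negative charge on C4 and a formal positive charge on O1. The other is `CCC[C:8](=[C:2]=[O:7])[C:6](=[O:9])C(C)(C)C`, an open chain, because the ring is gone. In this chain O9-C6 rises to a double bond, which makes C6 a ketone carbon. C8-C6 drops to a single bond. C2-C8 rises to a double bond, and C8, C2 and O7 form the ketene unit.

Geometries, harmonic frequencies and energies are all computed at B3LYP-D3(BJ)/def2-SVP in the gas phase; a reaction energy here is the product side's energy less the reactant side's, taken between the separate, relaxed molecules of the two sides; throughout this class one molecule becomes two.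

This step's reaction energy is 21.9 kcal/mol in electronic energy and 17.7 kcal/mol with zero-point energy: a correction of -4.2 kcal/mol.

Every vibration keeps some energy even at absolute zero, its zero-point energy; one molecule ends as two, so some vibrations have turned into free motion, and the product side holds less zero-point energy.

Over all 8,144 computed steps in which one molecule becomes two, whatever their class, none larger than 24 non-hydrogen atoms, around a median of -3.8 kcal/mol, four in five of the corrections lie from -5.0 kcal/mol to -2.4 kcal/mol; where no class is known, take 3.8 kcal/mol off the electronic reaction energy and keep a margin of 1.4 kcal/mol.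

Set apart as this class, 350 counted steps show a median correction of -4.3 kcal/mol, with -4.5 kcal/mol to -3.9 kcal/mol for four in five; the step told here stands inside that range.

For a further step of the class: take 4.3 kcal/mol off its electronic reaction energy to obtain the one with zero-point energy; margin 0.4 kcal/mol (how far that range reaches from its median); neither margin says how accurate a reaction energy is at this level: each measures the spread of the correction.

Worked on this step, the rule by the count of molecules gives 18.1 kcal/mol; computed: 17.7 kcal/mol; 0.4 kcal/mol apart, inside the count's margin of 1.4 kcal/mol.

With the class's median instead, 21.9 kcal/mol less 4.3 kcal/mol makes 17.6 kcal/mol, 0.1 kcal/mol away from the computed 17.7 kcal/mol, inside the class's margin of 0.4 kcal/mol; on this step the class's rule is the closer of the two.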